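Start with what the drawings alone can vouch for. Both reactants, `C[C:4]1=[CH:5][C:7](=O)[C@@H:6]1c1ccco1` and `C[C:4]1=[CH:5][C:7](=O)[C@@H:6]1Oc1ccccc1`, have a four-membered ring with one carbonyl group and one double bond. C7 is the carbonyl carbon, C5 is its neighbour on the double bond, and C4 is the other end of that double bond and carries a methyl group. C6 is the saturated ring carbon and carries the group that varies: 2-furyl in one member, phenoxy in the other. C7-C6 breaks, and in the drawn product C4-C6 rises to a double bond, C5-C4 drops to a single bond and C7-C5 rises to a double bond. The varied group therefore stands on an atom that loses a bond.

What does that group do to the breaking bond? The drawings cannot say. The forecaster reasoned that a lone pair directly on C6 would feed electron density into the breaking bond. It thought the phenoxy oxygen would do this very efficiently. It judged the conjugation of the 2-furyl ring to be weaker than a direct oxygen lone pair. The forecaster expected the phenoxy member to have the lower barrier and guessed a gap between the two.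

Energies are given in electronic energy at ωB97M-V/def2-TZVP//B3LYP-D3(BJ)/def2-SVP in the gas phase, unless something else is named, and a barrier is counted from the minimum at the reactant end of the path. On the order of the two members, the blind forecast that the phenoxy member would have the lower barrier does not hold: the barrier in electronic energy above the minimum at the reactant end of the path at ωB97M-V/def2-TZVP//B3LYP-D3(BJ)/def2-SVP in the gas phase for the 2-furyl member, 29.6 kcal/mol, is lower than that for the phenoxy member, 37.0 kcal/mol. As for the size, the blind forecast of 4.0 kcal/mol for the gap by which the phenoxy member would lie below the other, both barriers taken in electronic energy above the minimum at the reactant end of the path at ωB97M-V/def2-TZVP//B3LYP-D3(BJ)/def2-SVP in the gas phase, came out 11.4 kcal/mol too large.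

What, then, does the exchange on C6 do? With 2-furyl replaced by phenoxy, the barrier in electronic energy above the minimum at the reactant end of the path at ωB97M-V/def2-TZVP//B3LYP-D3(BJ)/def2-SVP in the gas phase of the phenoxy member lies 7.4 kcal/mol above that of the 2-furyl member.

What do the two transition states look like? One convention comes before any bond is judged: bond orders are Wiberg bond orders in the IAO basis, at B3LYP-D3(BJ)/def2-SVP. The carbon that bears the change is C6, and the bond on it that breaks is C7-C6. For that bond, C7-C6 at the transition state of the 2-furyl member, 2.16 Å, and that bond at the transition state of the phenoxy member, 2.15 Å, are about the same. Where does each transition state stand along the path? In the calculation, the transition state of the 2-furyl member is late, while the transition state of the phenoxy member is central.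

And where does the step end? The reaction energy in electronic energy between the minima at the two ends of the path at ωB97M-V/def2-TZVP//B3LYP-D3(BJ)/def2-SVP in the gas phase for the 2-furyl member, -1.3 kcal/mol, and that for the phenoxy member, -1.8 kcal/mol, are about the same.

One question remains: how much of this hangs on the level of theory? The 2-furyl member has a barrier for the 2-furyl member of 25.6 kcal/mol in electronic energy above the minimum at the reactant end of the path at B3LYP-D3(BJ)/def2-SVP in the gas phase. The phenoxy member has a barrier for the phenoxy member of 33.8 kcal/mol in electronic energy above the minimum at the reactant end of the path at B3LYP-D3(BJ)/def2-SVP in the gas phase.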